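A: For `C=[CH:8][C:2](C)(C)[C:9](=O)[NH:4]O>>C[C:2](C)=[C:9]=O.C=[CH:8][NH:4]O`, which bonds have to change, and what barrier does the step carry?

B: The bonds to be made and broken are these: N4-C8 forms, C2-C8 and N4-C9 break, and C2-C9 rises to a double bond. In this step a carbon-nitrogen bond forms, a carbon-carbon bond breaks, a carbon-nitrogen bond breaks and a carbon-carbon single bond becomes a double bond; the steps of its class, steps that start from one molecule, taken from two public data sets and computed anew, all share this pattern of bonds between the same elements. Of a structure only the changing bonds, and which of them have an atom in common, decide on membership; 10 non-hydrogen atoms is the largest member's size.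

Take the reactant, `C=[CH:8][C:2](C)(C)[C:9](=O)[NH:4]O`, a hydroxamic acid. C2 is a quaternary carbon: besides C8 and C9 it carries two methyl groups. C8 is the inner carbon of a vinyl group, bearing one hydrogen and a double bond to a terminal methylene. C9 is the carbonyl carbon, joined to C2 and N4. N4 carries one hydrogen and a hydroxyl group. At the saddle point the reacting atoms C2, C8, N4 and C9 form a ring of four atoms. One molecule gives two. In dimethylketene, `C[C:2](C)=[C:9]=O`, C2 now bears its two methyl groups and the double bond to C9, and C9 bears that bond and the carbonyl oxygen. In the second product, `C=[CH:8][NH:4]O`, a hydroxylamine, N4 now bears the vinyl group through C8 in place of the carbonyl carbon.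

On geometries from B3LYP-D3(BJ)/def2-SVP throughout: electronic energies in the gas phase, with barriers from the minimum at the reactant end of the path. This step's barrier is 80.1 kcal/mol at B3LYP/def2-SVP and 80.2 kcal/mol at B3LYP-D3(BJ)/def2-SVP: it moves by +0.1 kcal/mol. The class's own record, 419 steps computed alike: a median move of -0.5 kcal/mol, eight of ten from -1.5 kcal/mol to +0.1 kcal/mol: this step lies at the upper edge of that span. A small median move, -0.5 kcal/mol: the allowance is what to mind; the barrier at B3LYP-D3(BJ)/def2-SVP of a next step computed alike is estimated by its barrier at B3LYP/def2-SVP with the class's median added, give or take 1.0 kcal/mol: it held in eight of ten or more of these steps. If nothing is added, this step's barrier at B3LYP/def2-SVP is 0.1 kcal/mol off the one at B3LYP-D3(BJ)/def2-SVP; with the median added the sum reads 79.6 kcal/mol and misses by 0.6 kcal/mol: within the allowance; for this one step adding the median widens the miss. This step is itself among the 419 steps counted.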